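Fork first: one starting ring, two ways of opening it, and the difference lies in the new alkene, not in the list of bonds that change. Start from `C[Si](C)(C)C[C:5]1=[CH:2][C:9](=O)[C@H:1]1C`. It is a ketone with a four-membered ring. C1 carries a methyl group, C5 carries the trimethylsilylmethyl group, C2 carries one hydrogen, and C9 carries the carbonyl oxygen. Inside the ring, C5 and C2 share the double bond.

The Z-alkene path is drawn as `C[Si](C)(C)C[C:5]1=[CH:2][C:9](=O)[C@H:1]1C>>C[Si](C)(C)C/[C:5](=[CH:1]\C)[CH:2]=[C:9]=O`. The E-alkene path is drawn as `C[Si](C)(C)C[C:5]1=[CH:2][C:9](=O)[C@@H:1]1C>>C[Si](C)(C)C/[C:5](=[CH:1]/C)[CH:2]=[C:9]=O`. The starting rings in these two drawings are mirror images, but either enantiomer can take either path.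

Now read the drawings bond by bond, the same way on each path. C9-C1 breaks and the ring opens. C2-C5 drops to a single bond. C5-C1 rises to a double bond, and this is the alkene that gives each path its name. C9-C2 rises to a double bond as well. The oxygen stays on C9 throughout, and the drawn product has C9 doubly bonded to both C2 and oxygen. The methyl group stays on C1, and the silicon-bearing group stays on C5. Both drawings have one open chain with the same connectivity; the Z-alkene and E-alkene labels are what tell them apart.

That leaves the questions for these notes. How far has C9-C1 come at each transition state? How high is each barrier? Does either path have the lower one, and by how much? What separates the two transition states?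

Bond progress needs its measure stated: the bond orders are of Wiberg's kind, in the IAO basis, at B3LYP-D3(BJ)/def2-SVP. Take C9-C1, the bond drawn as breaking, on the Z-alkene path: C9-C1 has covered 54% of the way to its product bond order at the Z-alkene transition state. Over on the E-alkene path, C9-C1 has covered 58% of the way to its product bond order at the E-alkene transition state.

On to the heights, with one convention for everything below: the level here is ωB97M-V/def2-TZVP//B3LYP-D3(BJ)/def2-SVP in the gas phase and the kind of energy electronic energy, save where another is named; a barrier is measured from the reactant at its lowest located minimum. Setting the two paths side by side, going from the E-alkene path to the Z-alkene path lowers the barrier in electronic energy above the reactant at its lowest located minimum at ωB97M-V/def2-TZVP//B3LYP-D3(BJ)/def2-SVP in the gas phase by 3.6 kcal/mol, from 31.9 kcal/mol to 28.3 kcal/mol. In the calculation, the Z-alkene path is favoured over the E-alkene path, of the paths computed.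

What separates the two transition states? Start with the breaking bond: the share of its change in bond order that C9-C1 has made at the E-alkene transition state, 58%, and that at the Z-alkene transition state, 54%, are about the same. As for the place of the saddle point along each path, the transition state is central in both paths.

Next, the products: the reaction energy in electronic energy between the reactant and the product, each at its lowest located minimum at ωB97M-V/def2-TZVP//B3LYP-D3(BJ)/def2-SVP in the gas phase on the Z-alkene path, 1.8 kcal/mol, is lower than that on the E-alkene path, 3.6 kcal/mol.

Last, the two barriers from the geometry calculation, to read beside the gap above: the barrier in electronic energy above the reactant at its lowest located minimum at B3LYP-D3(BJ)/def2-SVP in the gas phase on the E-alkene path, 28.7 kcal/mol, is higher than that on the Z-alkene path, 25.1 kcal/mol.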